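Student: How high is the barrier for losing carbon dioxide from this bicyclic lactone, and what does the transition state look like?

Tutor: Let us begin where a forecaster began who had only the drawings. The starting compound is `C[Si](C)(C)[C:10]1=[CH:2][C@@H:7]2[O:9][C:4](=O)[C@@:6]1(F)[CH:11]=[CH:3]2`, and it ends as `O=[C:4]=[O:9]` and `C[Si](C)(C)[c:10]1[cH:2][cH:7][cH:3][cH:11][c:6]1F`. The lactone bridge spans the two bridgeheads C6 and C7. C6 carries the fluorine and is joined to the carbonyl carbon C4, while C7 is joined to the ring oxygen O9. The bond C6-C4 breaks and the bond C7-O9 breaks in the same step.

The forecaster reasoned that a benzene ring plus a very stable small molecule should make the step strongly downhill. From that it expected an early transition state, with both bonds stretched only moderately. The forecaster thought that C6-C4 would be the weaker of the two bonds, since C6 is quaternary and bears fluorine next to the silyl-bearing carbon C10. It reasoned that C7-O9 should be the stronger bond at the outset and would stretch less. The forecaster therefore expected the longer distance at the transition state for C6-C4 and a shorter one for C7-O9. The forecaster judged that neither the silyl group nor the fluorine should alter the barrier much. It assumed that such a loss of carbon dioxide would need only gentle heating, and it guessed a barrier to suit that.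

Now to the optimised structures, taking geometry to begin with. Before anything has moved, the bridge has C6-C4 at 1.56 Å at the reactant end of the path and C7-O9 at 1.47 Å. At the saddle point the carbon-carbon bond of the bridge appears as C6-C4 at 1.75 Å at the transition state. The forecast of 2.25 Å for C6-C4 was 0.50 Å too long. The carbon-oxygen bond of the bridge stands as C7-O9 at 1.91 Å. For this distance, the forecast of 2.00 Å for C7-O9 was 0.09 Å too long, which counts as a hit. The guess that C6-C4 would be longer than C7-O9 at the transition state did not hold.

The next question is how far each bond has changed in electronic terms. A word on definitions: the charges are IAO charges and the bond orders are of Wiberg's kind, in the IAO basis, at B3LYP-D3(BJ)/def2-SVP. Comparing the two bonds of the bridge, the bond order of C7-O9 at the transition state, 0.46, is smaller than that of C6-C4, 0.62. Expressed as progress, C6-C4 has covered 29% of the way to its product bond order at the transition state, and C7-O9 has covered 48% of the way to its product bond order. The calculation adds that on average the two breaking bonds stand at 38% of their change in bond order. On the place of the saddle point along the path: the blind forecast that the transition state would be early holds: the saddle point is early.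

That leaves the energies, and here a convention is needed: unless something else is named, an energy here is a free energy (harmonic, 1 atm) at ωB97M-V/def2-TZVP on geometries from B3LYP-D3(BJ)/def2-SVP in the gas phase, and a barrier is counted from the reactant at its lowest located minimum. The whole step comes with a -58.2 kcal/mol reaction energy in free energy (harmonic, 1 atm) between the separate, relaxed molecules of the two sides at ωB97M-V/def2-TZVP//B3LYP-D3(BJ)/def2-SVP in the gas phase. The climb to the saddle point is a 16.8 kcal/mol barrier in free energy (harmonic, 1 atm) above the reactant at its lowest located minimum at ωB97M-V/def2-TZVP//B3LYP-D3(BJ)/def2-SVP in the gas phase. The blind forecast of 23.0 kcal/mol for the barrier in free energy (harmonic, 1 atm) above the reactant at its lowest located minimum at ωB97M-V/def2-TZVP//B3LYP-D3(BJ)/def2-SVP in the gas phase was 6.2 kcal/mol too high.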